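Student: How high is the barrier when `CN=C=O` and `C=COC` exchange a hydrogen and a methoxy group, and how close can one get to it from the structures alone?

Tutor: Let us begin with what the forecaster could see, and what not. It had the drawn structures, the bonds that change, the level and the medium; it saw no number of the calculation. The labelled reaction is `O=[C:6]=[N:9][CH3:4].C=[CH:3][O:2]C>>C[O:2][C:6](=O)[N:9]=[CH2:4].C=[CH2:3]`. In the reactants H4 is bonded to the methyl carbon C4 of the isocyanate, and O2 is bonded to the vinyl carbon C3 of the ether. In the products C3-H4 is a new bond and O2-C6 is a new bond, while C4-H4 is lost and C3-O2 is lost. The drawing also shows that C4-N9 rises to a double bond and N9-C6 drops to a single bond. The products are `C=NC(=O)OC` and `C=C`, and the six reacting atoms form a ring at the saddle point.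

From these drawings the forecaster reasoned toward the barrier. It thought that the hydrogen on a plain methyl group would be firmly bound, and that a vinyl carbon would be a poor place to receive it. The forecaster argued that the vinyl carbon-oxygen bond would be strengthened by the neighbouring alkene, and that the ether oxygen would attack the cumulated carbon only reluctantly. It reasoned that the new bonds would roughly repay the lost ones. The forecaster also judged that lining up the methyl hydrogen, the heterocumulene and the ether in one ring would be demanding. A costly step was therefore expected. The forecaster inferred that a nearly balanced energy change should give a central transition state, and that the hydrogen should sit roughly between its two carbons.

Now the calculation, geometry before energy. The saddle point shows lengths of 1.32 Å for C3-H4 and 1.66 Å for O2-C6 and 1.33 Å for C4-H4 and 1.82 Å for C3-O2 at the transition state. A word on the quantities that come next: the bond orders are of Wiberg's kind, in the IAO basis and the charges are IAO charges, at B3LYP-D3(BJ)/def2-SVP on the data set's geometries. On the hydrogen's two bonds the calculation gives a bond order of 0.47 for C3-H4 at the transition state and a bond order of 0.46 for C4-H4. On the two bonds to oxygen it gives a bond order of 0.58 for O2-C6 and a bond order of 0.49 for C3-O2. On how far the changes have come: the four forming and breaking bonds have made 53% of their change in bond order on average. The calculation also gives a synchronicity of 0.97 at the transition state.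

For the energies a convention is needed: unless something else is named, an energy here is an electronic energy at B3LYP-D3/TZVP in the gas phase, and a barrier is counted from the separate reactants, each as the data set optimised it on its own. The saddle point and the energies, at B3LYP-D3/TZVP, come from the RGD1 data set, which assigned the saddle point to this reaction with a trained classifier and reports no path followed from it at a DFT level; ours, on the data set's geometries, are the bond orders and charges, at B3LYP-D3(BJ)/def2-SVP. The calculation gives a barrier in electronic energy at B3LYP-D3/TZVP in the gas phase (above the separate reactants, each as the data set optimised it on its own) that comes to 81.4 kcal/mol. Between the two sides it gives a reaction energy of 7.1 kcal/mol in electronic energy at B3LYP-D3/TZVP in the gas phase (between the molecules of the two sides, each as the data set optimised it on its own). At this level the calculation thus puts the reaction uphill of the near balance that was forecast. For the way back it gives a reverse barrier of 74.3 kcal/mol in electronic energy at B3LYP-D3/TZVP in the gas phase (above the separate products, each as the data set optimised it on its own).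

That leaves the verdicts, item by item. On the barrier: the blind forecast of 45.0 kcal/mol for the barrier in electronic energy at B3LYP-D3/TZVP in the gas phase (above the separate reactants, each as the data set optimised it on its own) came out 36.4 kcal/mol too low. On the look of the transition state: the blind forecast that the transition state would be central holds: the transition state is central. On the forming bond to hydrogen: the blind forecast of 1.40 Å for C3-H4 at the transition state came out 0.08 Å too long, which counts as a hit. On the breaking bond to hydrogen: the forecast of 1.35 Å for C4-H4 came out 0.02 Å too long, which counts as a hit.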